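`CC[C:2](C)=[C:6]=O.CC(C)[CH:9]=[O:1]`

The bonds that have to change all lie among four labelled atoms, C2, C6, C9 and O1, in `CC[C:2](C)=[C:6]=O.CC(C)[CH:9]=[O:1]>>CC[C@:2]1(C)[C:6](=O)[O:1][C@H:9]1C(C)C`. As drawn, from left to right, this step is a [2+2] cycloaddition of a ketene with a carbonyl compound to a beta-lactone.

Two new bonds have to be made: C2-C9 forms, and C6-O1 forms. Two double bonds are given up in the same step: C2-C6 drops to a single bond, and C9-O1 drops to a single bond.

The ketene partner, `CC[C:2](C)=[C:6]=O`, is ethylmethylketene. Its C2 is the substituted end of the ketene unit and carries one ethyl group and one methyl group, with no hydrogen. C6 is the middle carbon: it has a double bond to C2 and a double bond to its own oxygen, an atom that carries no label and stands outside the bonds that change. The carbonyl partner, `CC(C)[CH:9]=[O:1]`, is isobutyraldehyde. Its C9 carries one hydrogen and one isopropyl group and has a double bond to O1, which has no other neighbour. Nothing else appears in the drawn reaction: no catalyst, no base and no acid.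

The pairing is carbon to carbon on one side and carbon to oxygen on the other: C2 of the ketene meets C9 of the aldehyde, and C6 of the ketene meets O1.

What is new in `CC[C@:2]1(C)[C:6](=O)[O:1][C@H:9]1C(C)C` is a four-membered ring of C2, C9, O1 and C6. C2 now bears four carbon neighbours. C6 is now a lactone carbonyl carbon, bonded to O1 in the ring. C9 bears hydrogen, the isopropyl group and O1. C2 and C9 are both drawn as stereocentres with a specified configuration, and neither starting molecule has a stereocentre.

Electronic energies in the gas phase, barriers from the separated molecules; both levels on geometries from B3LYP-D3(BJ)/def2-SVP. The barrier of this step: 29.0 kcal/mol at B3LYP/def2-SVP; 21.7 kcal/mol at B3LYP-D3(BJ)/def2-SVP; the move, -7.3 kcal/mol. The 357 steps of its class computed alike show -5.8 kcal/mol in the median for that change, eight of ten between -7.6 kcal/mol and -4.4 kcal/mol: this step lies inside that span. In eight of ten or more of these steps the class's median, added to the barrier at B3LYP/def2-SVP, gave the barrier at B3LYP-D3(BJ)/def2-SVP to within 1.8 kcal/mol: on a next step of the class computed alike allow for that much. Tried on this step: 23.2 kcal/mol expected, 21.7 kcal/mol found at B3LYP-D3(BJ)/def2-SVP: off by 1.5 kcal/mol, inside the allowance.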